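Before any energy, I look at what sits on the reacting atoms in `CO[c:4]1o[cH:1][cH:2][cH:5]1.c1cc(C[CH:7]=[O:3])ccn1>>CO[C@@:4]12O[C@@H:1]([CH:2]=[CH:5]1)[C@H:7](Cc1ccncc1)[O:3]2`. C4 of the five-membered furan ring carries the methoxy group and is bonded to the ring oxygen. C1 is bonded to that same ring oxygen and carries a hydrogen. C2 and C5, the two ring carbons between C1 and C4, carry a hydrogen each. C7 is the aldehyde carbon: it holds O3 by a double bond, a hydrogen, and a methylene group that leads to the pyridine ring.

The step drawn here, read from left to right, is a hetero-Diels-Alder reaction of a diene with a heterodienophile.

Two bonds form, C1-C7 and C4-O3. C7-O3 drops to a single bond, C1-C2 and C5-C4 drop to single bonds, and C2-C5 rises to a double bond. In the product C4 carries three oxygens: the methoxy oxygen, the old ring oxygen and O3.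

The saddle point and the minima on both sides were optimised at B3LYP-D3(BJ)/def2-SVP, and every other level here is a single point on those structures. At the saddle point the reacting atoms form a ring of six atoms, and the transition state is exo.

As someone who plans reactions, I have two questions. How high is the barrier at each level? And what sign does the reaction energy carry at each one?

Here the level is B3LYP-D3(BJ)/def2-SVP in the gas phase, energies are told in electronic energy and a barrier is measured from the separated molecules, save where something else is named. The optimisation's own level gives a barrier that comes to 10.2 kcal/mol in electronic energy above the separated molecules at B3LYP-D3(BJ)/def2-SVP in the gas phase. For the overall step it has a reaction energy of -3.6 kcal/mol in electronic energy between the separate, relaxed molecules of the two sides at B3LYP-D3(BJ)/def2-SVP in the gas phase.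

Now the dispersion term comes out of the energy. That single point has a barrier that comes to 20.5 kcal/mol in electronic energy above the separated molecules at B3LYP/def2-SVP//B3LYP-D3(BJ)/def2-SVP in the gas phase. Its figure for the overall step is a reaction energy of 3.7 kcal/mol in electronic energy between the separate, relaxed molecules of the two sides at B3LYP/def2-SVP//B3LYP-D3(BJ)/def2-SVP in the gas phase. At B3LYP-D3(BJ)/def2-SVP, in electronic energy, the D3(BJ) dispersion term lowers the barrier, counted from the separated molecules, by 10.3 kcal/mol.

Next come two single points that share a functional and differ in basis set. The first has a barrier that comes to 10.9 kcal/mol in electronic energy above the separated molecules at M06-2X/6-31G(d)//B3LYP-D3(BJ)/def2-SVP in the gas phase. Beside it stands a reaction energy of -11.6 kcal/mol in electronic energy between the separate, relaxed molecules of the two sides at M06-2X/6-31G(d)//B3LYP-D3(BJ)/def2-SVP in the gas phase. From B3LYP-D3(BJ)/def2-SVP to M06-2X/6-31G(d)//B3LYP-D3(BJ)/def2-SVP the barrier, counted from the separated molecules, moves by 0.7 kcal/mol: the two values count as about the same; both barriers are in electronic energy in the gas phase.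

The second of the pair has a barrier that comes to 15.3 kcal/mol in electronic energy above the separated molecules at M06-2X/def2-TZVP//B3LYP-D3(BJ)/def2-SVP in the gas phase. Its overall step comes out as a reaction energy of -6.0 kcal/mol in electronic energy between the separate, relaxed molecules of the two sides at M06-2X/def2-TZVP//B3LYP-D3(BJ)/def2-SVP in the gas phase. From B3LYP-D3(BJ)/def2-SVP to M06-2X/def2-TZVP//B3LYP-D3(BJ)/def2-SVP the barrier, counted from the separated molecules, rises by 5.1 kcal/mol; both barriers are in electronic energy in the gas phase.

Another functional, on the smaller basis set again, brings a barrier that comes to 7.3 kcal/mol in electronic energy above the separated molecules at PBE0-D3(BJ)/def2-SVP//B3LYP-D3(BJ)/def2-SVP in the gas phase. With it goes a reaction energy of -11.2 kcal/mol in electronic energy between the separate, relaxed molecules of the two sides at PBE0-D3(BJ)/def2-SVP//B3LYP-D3(BJ)/def2-SVP in the gas phase. From B3LYP-D3(BJ)/def2-SVP to PBE0-D3(BJ)/def2-SVP//B3LYP-D3(BJ)/def2-SVP the barrier, counted from the separated molecules, falls by 2.9 kcal/mol; both barriers are in electronic energy in the gas phase.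

One level remains, and it has a barrier that comes to 13.0 kcal/mol in electronic energy above the separated molecules at ωB97M-V/def2-TZVP//B3LYP-D3(BJ)/def2-SVP in the gas phase. For the overall step it offers a reaction energy of -8.5 kcal/mol in electronic energy between the separate, relaxed molecules of the two sides at ωB97M-V/def2-TZVP//B3LYP-D3(BJ)/def2-SVP in the gas phase. From B3LYP-D3(BJ)/def2-SVP to ωB97M-V/def2-TZVP//B3LYP-D3(BJ)/def2-SVP the barrier, counted from the separated molecules, rises by 2.8 kcal/mol; both barriers are in electronic energy in the gas phase.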